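Student: What does the barrier of this step come to, and what do I allow for on a next step of its class?

Tutor: Start with the groups at the reacting atoms, as drawn: `COCc1ccc[c:3]([O:2][C:1](C)=[S:4])c1>>COCc1ccc[c:3]([S:4][C:1](C)=[O:2])c1`. As drawn, from left to right, this step is a 1,3 shift of an aryl group from oxygen to sulfur in O-aryl thiono compounds. In the reactant, ring carbon C3 carries O2, and both ring neighbours of C3 bear hydrogen. A methoxymethyl group stands meta to C3 on the same benzene ring. O2 links the ring to C1, which bears a methyl group and is drawn with a double bond to S4. S4 is bonded to C1 alone, at the free end of the chain C3, O2, C1, S4. Now the bonds. The C3-O2 bond breaks and the C3-S4 bond forms. The O2-C1 bond rises to a double bond, and the C1-S4 bond drops to a single bond. In the product, S4 bridges C3 and C1, and O2 is a carbonyl oxygen on C1. Electronic energies in the gas phase, barriers from the reactant at its lowest located minimum; both levels on geometries from B3LYP-D3(BJ)/def2-SVP. At B3LYP-D3(BJ)/def2-SVP this step's barrier is 41.7 kcal/mol, at ωB97M-V/def2-TZVP 43.8 kcal/mol: a move by +2.1 kcal/mol. In its class the 253 steps computed alike have a median move of +1.6 kcal/mol; eight of ten are found in the span from +1.0 kcal/mol to +2.2 kcal/mol: this step lies inside that span. The barrier at B3LYP-D3(BJ)/def2-SVP with the class's median added came within 0.6 kcal/mol of the barrier at ωB97M-V/def2-TZVP in eight of ten or more of these steps: allow for as much on a next step of the class. The bare distance between this step's two barriers is 2.1 kcal/mol; the class's median added gives a sum of 43.3 kcal/mol, 0.5 kcal/mol away: within the allowance. This step is itself among the 253 steps counted.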